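What barrier does the step between vinyl alcohol and dimethylcyanamide have in each of two kinds of calculation on one set of geometries, and what does its class allow for a next step? In `O[CH:9]=[CH2:1].C[N:8](C)[C:3]#N>>C[N:8](C)[CH:9](O)[CH2:1][C:3]#N`, the hydroxyl group sits on C9, which also carries one hydrogen and is double-bonded to C1, a methylene end; in the partner, two methyl groups sit on N8, and N8 is joined to C3, the carbon of the cyano group. In this step, as in every member of its class, a carbon-carbon bond forms, a carbon-nitrogen bond forms, a carbon-nitrogen bond breaks and a carbon-carbon double bond becomes a single bond; the members are steps that start from two molecules, all from a public data set and recomputed here. Of a structure only the changing bonds, and which of them have an atom in common, decide on membership; 10 non-hydrogen atoms is the largest member's size. The first molecule is an enol, with C9-C1 as its double bond. The second has its cyano group bound through C3 to the dimethylamino nitrogen N8. Two bonds form, C3-C1 and N8-C9; N8-C3 breaks; C9-C1 drops to a single bond. At the saddle point the reacting atoms C1, C3, N8 and C9 form a ring of four atoms. The product `C[N:8](C)[CH:9](O)[CH2:1][C:3]#N` has C9 bearing the hydroxyl and dimethylamino groups, and C1 as a methylene carrying the cyano group. Both barriers are electronic energies in the gas phase, counted from the separated molecules, on geometries from B3LYP-D3(BJ)/def2-SVP. 48.7 kcal/mol at B3LYP/def2-SVP, 42.1 kcal/mol at B3LYP-D3(BJ)/def2-SVP: this step's barrier moves by -6.6 kcal/mol between the two. The 217 steps of its class computed alike show -7.1 kcal/mol in the median for that change, eight of ten between -9.3 kcal/mol and -5.9 kcal/mol: this step lies inside that span. What carries over to a next step computed alike is the barrier at B3LYP/def2-SVP plus the class's median, with an allowance of 2.2 kcal/mol, as an estimate of the barrier at B3LYP-D3(BJ)/def2-SVP: the sum lay that near in eight of ten or more of the steps counted. Taken as it is, this step's barrier at B3LYP/def2-SVP misses the one at B3LYP-D3(BJ)/def2-SVP by 6.6 kcal/mol; with the median added it reads 41.6 kcal/mol and misses by 0.5 kcal/mol: within the allowance. This step belongs to the 217 steps counted.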